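Let us start with what the drawing shows. In `C/[CH:7]=[O+:8]\[CH2-:5]` the oxygen O8 carries the formal positive charge and sits between two carbons: C7, which bears a methyl group, and the methylene end C5, which carries the formal negative charge. In `Cl[CH:1]=[CH2:2]` chlorine sits on C1, and C2 is a plain methylene end. The product `C[C@@H:7]1[O:8][CH2:5][C@@H:1](Cl)[CH2:2]1` is a five-membered ring with one oxygen in it. To get there, C7-C2 forms and C5-C1 forms, and C2-C1 and C7-O8 each drop to a single bond. The calculation locates an endo transition state for this. Now we ask: how high is the barrier, and what do we mean when we quote it? One saddle point, several honest answers.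

We fix a convention before any number goes on the board: barriers are counted from the separated molecules; unless something else is named they are given in electronic energy, in the gas phase, at ωB97M-V/def2-TZVP//B3LYP-D3(BJ)/def2-SVP. In that convention the computed answer is a -3.6 kcal/mol barrier in electronic energy above the separated molecules at ωB97M-V/def2-TZVP//B3LYP-D3(BJ)/def2-SVP in the gas phase.

What happens when we move along the kinds of energy? With vibrations at their ground level included we write down a -1.9 kcal/mol barrier in electronic energy with zero-point energy above the separated molecules at ωB97M-V/def2-TZVP//B3LYP-D3(BJ)/def2-SVP in the gas phase. The thermal step then leaves us with a -2.5 kcal/mol barrier in enthalpy above the separated molecules at ωB97M-V/def2-TZVP//B3LYP-D3(BJ)/def2-SVP in the gas phase. Next on the board comes a 10.0 kcal/mol barrier in free energy (harmonic, 1 atm) above the separated molecules at ωB97M-V/def2-TZVP//B3LYP-D3(BJ)/def2-SVP in the gas phase. The free energy of activation is the gap in free energy between the transition state and the chosen starting point, and it is the quantity that enters a rate expression. Treating the soft vibrations differently, we get a 10.3 kcal/mol barrier in free energy (low modes after Grimme, 1 atm) above the separated molecules at ωB97M-V/def2-TZVP//B3LYP-D3(BJ)/def2-SVP in the gas phase. Changing the standard state of the harmonic value, we arrive at an 8.1 kcal/mol barrier in free energy (harmonic, 1 M) above the separated molecules at ωB97M-V/def2-TZVP//B3LYP-D3(BJ)/def2-SVP in the gas phase.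

And from where do we count? There is a second zero to try on the way in. Seen from that point, the same saddle point stands as a 0.6 kcal/mol barrier in electronic energy above the complex of the two partners at ωB97M-V/def2-TZVP//B3LYP-D3(BJ)/def2-SVP in the gas phase. In free energy the calculation has a 2.6 kcal/mol barrier in free energy (harmonic, 1 M) above the complex of the two partners at ωB97M-V/def2-TZVP//B3LYP-D3(BJ)/def2-SVP in the gas phase.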